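Let us begin with what the forecaster could see, and what it could not. It saw two drawn molecules, the list of bonds that change, the method and the medium. It saw no energy, no length and no charge from the calculation. You are now in the same position, so look at the drawing with me: `C=[C:2]=[CH2:6].N=[C:4]=[O:7]>>[H]/N=[C:4]1\[O:7][C:2](=C)[CH2:6]1`.

Who is who? Partner A is `C=[C:2]=[CH2:6]`, which bears C2 and C6, and partner B is `N=[C:4]=[O:7]`, which bears C4 and O7. Two new bonds are on the list. C6-C4 forms, and C2-O7 forms. With these two bonds in place the product `[H]/N=[C:4]1/[CH2:6][C:2](=C)[O:7]1` holds a ring of four atoms, made of C4, O7, C2 and C6. An imine group hangs on C4 outside that ring, and a methylene group hangs on C2 outside it.

What did the forecaster make of this? The forecaster reasoned that C4 was the electrophilic atom of its molecule and that C6 was the more nucleophilic end of the other. It therefore expected the carbon-carbon bond to be the further along of the two new bonds at the saddle point. The oxygen, it thought, would swing onto C2 only afterwards, so the carbon-oxygen contact should still be the longer one there. On the energy, the forecaster argued that closing a small oxygen-containing ring out of a cumulated system should be costly. It also reasoned that neither molecule carried a group that could make the climb easier. For the position of the saddle point, the forecaster judged that the cost of the ring and the loss of the cumulated bonding should place it midway along the path.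

Now to the optimised saddle point, where the reacting atoms form a ring of four atoms. How close have the two carbons come? The structure has a C6-C4 distance of 1.78 Å at the transition state. On this carbon-carbon contact, the forecast of 2.02 Å for C6-C4 was 0.24 Å too long. And the oxygen? Across the ring you find a C2-O7 distance of 2.20 Å. The forecast of 2.15 Å for C2-O7 was 0.05 Å too short, which counts as a hit.

Lengths tell you where the atoms are; bond orders tell you how much bonding is there. A word on terms, then: by bond order is meant the Wiberg bond order in the IAO basis, by charge the IAO charge, at B3LYP-D3(BJ)/def2-SVP. With that settled, C6-C4 has made 58% of its change in bond order at the transition state, while C2-O7 has made 18% of its change in bond order. Put both new bonds on one scale and on average the two forming bonds stand at 38% of their change in bond order. Where along the path does that leave the saddle point? The blind forecast that the transition state would be central does not hold: the transition state is early.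

Has charge moved between the molecules by this point? It has: partner A has given up 0.36 e of charge at the transition state.

That leaves the height of the climb. You need a convention before any energy means something, and here it is: what follows is electronic energy at ωB97M-V/def2-TZVP on geometries from B3LYP-D3(BJ)/def2-SVP in the gas phase wherever nothing else is named, with each barrier counted from the complex of the two partners. What does it cost to bend each molecule into the shape it has at the saddle point? The analysis says that the electronic distortion energy of partner B at B3LYP-D3(BJ)/def2-SVP in the gas phase, 38.5 kcal/mol, is larger than that of partner A, 10.4 kcal/mol. The contact between the two bent molecules adds an electronic interaction energy of 2.6 kcal/mol between the two distorted partners at the transition state at B3LYP-D3(BJ)/def2-SVP in the gas phase.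

How does the barrier itself come out with different functionals on one and the same set of geometries? One of them yields a barrier in electronic energy above the complex of the two partners at B3LYP-D3(BJ)/def2-SVP in the gas phase that comes to 56.3 kcal/mol. A second one returns a barrier in electronic energy above the complex of the two partners at M06-2X/def2-TZVP//B3LYP-D3(BJ)/def2-SVP in the gas phase that comes to 58.0 kcal/mol. The third one delivers a barrier in electronic energy above the complex of the two partners at ωB97M-V/def2-TZVP//B3LYP-D3(BJ)/def2-SVP in the gas phase that comes to 55.8 kcal/mol. As to that height, the blind forecast of 36.0 kcal/mol for the barrier in electronic energy above the complex of the two partners at ωB97M-V/def2-TZVP//B3LYP-D3(BJ)/def2-SVP in the gas phase was 19.8 kcal/mol too low.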